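In `[H]/[N:1]=[C:6](/N)[CH:3]=O`, C6 carries three groups: an amino group, the nitrogen N1, doubly bonded to it and bearing H1, and the formyl group, whose carbon is C3. H1 sits on N1, and N1 and C3 are both neighbours of C6, which places H1 three bonds from C3. The step under discussion is written `N/[C:6](=[N:1]/[H])[CH:3]=O>>N[C:6]#[N:1].O=[CH2:3]`. Read across the arrow, C3-H1 forms, N1-H1 breaks and C6-C3 breaks, while C6-N1, drawn double on the left, is drawn triple on the right. One bond forms and two break, and the reactant comes apart into `[N:1]#[C:6]N`, which keeps the amino group, and `C=O`, which keeps the oxygen of the formyl group and now holds H1.

The saddle point and the minima on both sides were optimised at B3LYP-D3(BJ)/def2-SVP, and every other level named below is a single point on those geometries. At that saddle point the reacting atoms C3, H1, N1 and C6 form a ring of four atoms. What remains open can be put as questions. How high does this saddle point stand, what reaction energy goes with it, and how far do both numbers differ from one level to the next?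

Barriers are counted from the minimum at the reactant end of the path; unless something else is named they are given in electronic energy, in the gas phase, at B3LYP-D3(BJ)/def2-SVP. The calculation gives a barrier of 85.6 kcal/mol in electronic energy above the minimum at the reactant end of the path at B3LYP-D3(BJ)/def2-SVP in the gas phase. Beside it stands a reaction energy of 21.1 kcal/mol in electronic energy between the minima at the two ends of the path at B3LYP-D3(BJ)/def2-SVP in the gas phase.

The next level by name keeps the functional and the basis set and leaves out the dispersion term. On those geometries the calculation arrives at a barrier of 85.4 kcal/mol in electronic energy above the minimum at the reactant end of the path at B3LYP/def2-SVP//B3LYP-D3(BJ)/def2-SVP in the gas phase. Its companion is a reaction energy of 20.0 kcal/mol in electronic energy between the minima at the two ends of the path at B3LYP/def2-SVP//B3LYP-D3(BJ)/def2-SVP in the gas phase. How much of the barrier belongs to the dispersion term? At B3LYP-D3(BJ)/def2-SVP, in electronic energy, the D3(BJ) dispersion term moves the barrier, counted from the minimum at the reactant end of the path, by 0.2 kcal/mol, which counts as about the same.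

The remaining level changes the functional and the basis set at once. On the same geometries, next comes a barrier of 90.4 kcal/mol in electronic energy above the minimum at the reactant end of the path at M06-2X/def2-TZVP//B3LYP-D3(BJ)/def2-SVP in the gas phase. Its companion here is a reaction energy of 18.7 kcal/mol in electronic energy between the minima at the two ends of the path at M06-2X/def2-TZVP//B3LYP-D3(BJ)/def2-SVP in the gas phase. How far does this level stand from the geometry's own? In electronic energy in the gas phase, the change from B3LYP-D3(BJ)/def2-SVP to M06-2X/def2-TZVP//B3LYP-D3(BJ)/def2-SVP raises the barrier, counted from the minimum at the reactant end of the path, by 4.8 kcal/mol.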